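`Clc1ccc([N:2]=[N+:6]=[N-:1])cc1.CC(=O)N[C:8](C)=[CH2:4]`

Two bonds have to be made in this step, N2-C8 and N1-C4, and none has to be broken outright, as the reaction drawn in full shows: `Clc1ccc([N:2]=[N+:6]=[N-:1])cc1.CC(=O)N[C:8](C)=[CH2:4]>>CC(=O)N[C@@:8]1(C)[N:2](c2ccc(Cl)cc2)[N:6]=[N:1][CH2:4]1`. C8-C4 drops to a single bond, and N2-N6 drops to a single bond as well, while N1-N6 is drawn double on both sides. As drawn, from left to right, this step is a 1,3-dipolar cycloaddition of an azide to an alkene. N2 is the nitrogen that carries the aromatic ring, with its chlorine para to that nitrogen. N6 is the central nitrogen with the positive formal charge, and N1 is the terminal nitrogen with the negative one. On the other partner, C4 is the methylene end, and C8 carries a methyl group and the nitrogen of the acetamido group. Joining N2 to C8 and N1 to C4 closes a ring of five atoms: C8, N2, N6, N1 and C4. In the drawn product C8 is a ring carbon with four different neighbours, and the formal charges on N6 and N1 are gone.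

In what follows, bond orders are Wiberg bond orders in the IAO basis. Likewise, energies are given in electronic energy at B3LYP-D3(BJ)/def2-SVP in the gas phase and a barrier is counted from the complex of the two partners, unless something else is named.

The pairs to look at are N2 with C8 and N1 with C4. In the calculation, at 2% of the stretch of the path in which the bonds change, the electronic energy at B3LYP-D3(BJ)/def2-SVP in the gas phase is 11.6 kcal/mol above the complex of the two partners, with N2-C8 at 2.60 Å (bond order 0.05), N1-C4 at 2.52 Å (0.07).

Where does the transition state lie? 37% of the stretch of the path in which the bonds change lies before the transition state. Early or late is judged here by the bond orders: on average the two forming bonds have come 36% of their way at the transition state (early under 40%, late over 60%), which makes it early; the place on the way, in per cent of the stretch, is a second measure. The climb to that transition state comes out as a barrier of 20.6 kcal/mol at B3LYP-D3(BJ)/def2-SVP in the gas phase, in electronic energy, above the complex of the two partners. Beside it stands a barrier of 25.8 kcal/mol at ωB97M-V/def2-TZVP//B3LYP-D3(BJ)/def2-SVP in the gas phase, in electronic energy, above the complex of the two partners.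

Which of the two new bonds has come further at the transition state? N1-C4 is further along than N2-C8 at the transition state. And do the bonds change together or one after the other? Along the path N1-C4 changes before N2-C8. N1-C4 is half changed at 39% of the stretch of the path in which the bonds change, and N2-C8 is half changed at 63% of that stretch. The path runs in one stage.

Past the transition state, the same pairs of atoms are the ones to look at, N2 with C8 and N1 with C4. At 96% of the stretch of the path in which the bonds change, the electronic energy at B3LYP-D3(BJ)/def2-SVP in the gas phase is 3.3 kcal/mol below the complex of the two partners, with N2-C8 at 1.66 Å (bond order 0.81), N1-C4 at 1.48 Å (0.99). The path goes on beyond the point at 96% of that stretch: the energy there is still 11.2 kcal/mol above the minimum at the product end of the path. The whole step comes with a -14.5 kcal/mol reaction energy at B3LYP-D3(BJ)/def2-SVP in the gas phase, in electronic energy, between the minima at the two ends of the path.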